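In `N#CC[C@@H:4]([C:9]#[CH:7])[O:3][CH:8]=[CH2:5]` the stereocentre C4 carries four different neighbours: a hydrogen, a cyanomethyl group, the ethynyl unit made of C9 and C7, and the ether oxygen O3. The alkyne end C7 bears only a hydrogen. On the other side of O3 stands a vinyl group, with C8 bonded to the oxygen and C5 as the free methylene end. The product `N#CC[CH:4]=[C:9]=[CH:7][CH2:5][CH:8]=[O:3]` shows what must happen. C5-C7 forms and O3-C4 breaks. C8-O3 rises to a double bond and becomes the aldehyde carbonyl, while C5-C8 drops to a single bond. C4-C9 rises to a double bond and C9-C7 drops to a double bond, so these three carbons become an allene. The six atoms O3, C4, C9, C7, C5 and C8 are linked in a chain in the reactant, and the new bond joins its two ends; the reacting atoms form a ring of six atoms at the transition state.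

From the structures alone, the forecaster reasoned that no intermediate should be plausible, because an ionic or radical route would leave a poorly stabilised fragment at the alkyne end. It therefore expected a single passage through the cyclic array. The forecaster thought that the alkyl group on C4 would help the carbon whose bond to oxygen loosens, and that the remote cyano group would cancel part of this help. The forecaster argued that the unsubstituted C7 would put nothing in the way of the new bond, and that the carbonyl gained should outweigh the cost of turning an alkyne into an allene. From this it guessed a barrier in the range it thought usual for aliphatic rearrangements with an alkyne partner. The forecaster pictured the carbon-oxygen bond as stretched while the new carbon-carbon bond would still be long, so it expected O3-C4 to change before C5-C7. The forecaster judged that carbonyl and allene would each be partly developed at the saddle point, so the transition state should be central.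

Two conventions come before the path. For the energies, what follows is electronic energy at B3LYP-D3(BJ)/def2-SVP in the gas phase wherever nothing else is named, with each barrier counted from the minimum at the reactant end of the path; for the bonding, bond orders are Wiberg bond orders in the IAO basis and charges are IAO charges. The place to look at the start is the gap between the two chain ends and the ether bond at C4: at 1% of the stretch of the path in which the bonds change the electronic energy at B3LYP-D3(BJ)/def2-SVP in the gas phase is 10.5 kcal/mol above the minimum at the reactant end of the path, with C5-C7 at 2.67 Å (bond order 0.05), O3-C4 at 1.46 Å (0.88). The top of the path is the next question, and the calculation finds a barrier in electronic energy above the minimum at the reactant end of the path at B3LYP-D3(BJ)/def2-SVP in the gas phase that comes to 21.4 kcal/mol. A single-point energy on the same geometries yields a barrier in electronic energy above the minimum at the reactant end of the path at ωB97M-V/def2-TZVP//B3LYP-D3(BJ)/def2-SVP in the gas phase that comes to 25.2 kcal/mol. On the height of the climb, the blind forecast of 31.0 kcal/mol for the barrier in electronic energy above the minimum at the reactant end of the path at B3LYP-D3(BJ)/def2-SVP in the gas phase came out 9.6 kcal/mol too high. As to where the summit stands, the transition state lies at 41% of the stretch of the path in which the bonds change. The blind forecast that the transition state would be central does not hold: judged by how far the bond changes have come, the transition state is early. The two bonds can be compared at that summit, where O3-C4 and C5-C7 are about equally far along at the transition state. Now the sequence: the blind forecast that O3-C4 would change before C5-C7 along the path stays open: the calculation does not settle it. Beyond the summit the same two distances are worth a further look, and at 75% of the stretch of the path in which the bonds change the electronic energy at B3LYP-D3(BJ)/def2-SVP in the gas phase is 1.4 kcal/mol above the minimum at the reactant end of the path, with C5-C7 at 1.72 Å (bond order 0.83), O3-C4 at 2.07 Å (0.15). Concerning the form of the whole passage, the blind forecast that the path would run in one stage holds: the path runs in one stage.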